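How close can someone get to this exchange step from the drawn structures alone?

Let us go through it slowly. The forecaster saw no number of the calculation, just the drawn structures, the bonds that change, the level and the medium. Start with what lay in front of it. The reaction is `C[OH:4].[H]/N=[CH:1]/[C:7](=C)N(C)C>>C=[CH:7]N(C)C.[H]/N=[CH:1]/[O:4]C`. Partner A is `C[OH:4]`, which bears O4 and H4, and partner B is `[H]/N=[CH:1]/[C:7](=C)N(C)C`, which bears C1 and C7. In partner A, O4 carries H4 and a methyl group. In partner B, C1 has a double bond to nitrogen and a single bond to C7, while C7 bears a dimethylamino group and a double bond to a methylene end. Two bonds form, C7-H4 and C1-O4, and two break, O4-H4 and C1-C7. The reacting atoms make a ring of four atoms at the transition state. On the product side, C7 carries the former H4 and keeps its dimethylamino group and its methylene end, and C1 carries O4 and keeps its nitrogen.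

Now follow the forecast. The forecaster reasoned that O4 would add to C1 while H4 would migrate to C7 and C1-C7 would break. The forecaster thought the dimethylamino group would help by holding the charge that should build at C7. It reasoned that a small ring and a proton moved through a bent geometry and a strong carbon-carbon bond to cleave should all cost energy. The forecaster guessed a barrier from that balance. The products were expected to sit near the reactants in energy. The forecaster reasoned that the carbon-oxygen bond gained would roughly balance the conjugation lost. From that near balance it concluded that the transition state would be central. It expected both breaking bonds to be stretched at that point and it guessed a length for each.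

With that in mind, turn to the calculation. Unless something else is named, an energy here is an electronic energy at ωB97M-V/def2-TZVP on geometries from B3LYP-D3(BJ)/def2-SVP in the gas phase, and a barrier is counted from the separated molecules. Begin with the two sides of the reaction, where the calculation places a reaction energy of -7.6 kcal/mol in electronic energy between the separate, relaxed molecules of the two sides at ωB97M-V/def2-TZVP//B3LYP-D3(BJ)/def2-SVP in the gas phase.

The climb to the transition state comes next. One figure for it is a barrier of 71.8 kcal/mol in electronic energy above the separated molecules at B3LYP-D3(BJ)/def2-SVP in the gas phase. The second figure is a barrier of 79.4 kcal/mol in electronic energy above the separated molecules at ωB97M-V/def2-TZVP//B3LYP-D3(BJ)/def2-SVP in the gas phase. The blind forecast of 40.0 kcal/mol for the barrier in electronic energy above the separated molecules at ωB97M-V/def2-TZVP//B3LYP-D3(BJ)/def2-SVP in the gas phase lies 39.4 kcal/mol under the calculated value.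

What goes into that climb? Each partner has to be bent into its shape at the saddle point. The electronic distortion energy of partner B at B3LYP-D3(BJ)/def2-SVP in the gas phase, 65.3 kcal/mol, is larger than that of partner A, 19.4 kcal/mol. Beside these two costs stands an electronic interaction energy of -13.0 kcal/mol between the two distorted partners at the transition state at B3LYP-D3(BJ)/def2-SVP in the gas phase. Looking at the frontier orbitals of the separate partners, the gap from the HOMO of partner B to the LUMO of partner A at B3LYP-D3(BJ)/def2-SVP, 7.0 eV, is larger than the gap from the HOMO of partner A to the LUMO of partner B at B3LYP-D3(BJ)/def2-SVP, 6.3 eV.

Now for the geometry, one breaking bond at a time. Take the bond at the oxygen: the path starts with O4-H4 measuring 0.97 Å at the reactant end of the path and reaches O4-H4 measuring 1.17 Å at the transition state. The forecast of 1.25 Å for O4-H4 is 0.08 Å longer than the calculated value and counts as a hit.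

The carbon-carbon bond is the other one to check: the path starts with C1-C7 measuring 1.49 Å at the reactant end of the path and then reaches C1-C7 measuring 2.00 Å at the transition state. The forecast of 2.10 Å for C1-C7 is 0.10 Å longer than the calculated value and counts as a hit.

The new bonds deserve a look as well. The optimised structure has C7-H4 measuring 1.43 Å, and the path ends with C7-H4 measuring 1.09 Å at the product end of the path. For the bond at C1, the structure has C1-O4 measuring 1.72 Å at the transition state, and the path ends with C1-O4 measuring 1.35 Å at the product end of the path.

What motion carries the system over the saddle point? The structure has a single imaginary frequency of 1506i cm-1. Of the stretching of the four forming and breaking bonds in the imaginary mode, C7-H4 makes up 56%, and of the stretching of the four forming and breaking bonds in the imaginary mode, O4-H4 makes up 42%.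

One convention is needed before the last question. By bond order is meant the Wiberg bond order in the IAO basis, by charge the IAO charge, at B3LYP-D3(BJ)/def2-SVP. The bond order of C1-O4 at the transition state, 0.57, is larger than that of C7-H4, 0.33, and the bond order of O4-H4 at the transition state, 0.45, and that of C1-C7, 0.43, are about the same. Counted from one end of the path to the other, C7-H4 has made 34% of its change in bond order at the transition state, and C1-O4 has made 52% of its change in bond order. For the two breaking bonds, O4-H4 has made 46% of its change in bond order, and C1-C7 has made 58% of its change in bond order. At the transition state, C7-H4 is less advanced than C1-O4, and at the transition state, C7-H4 is less advanced than C1-C7.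

How many stages does the path have? Along the path the bonds change in one stage, and the structure has a synchronicity of 0.89 at the transition state. On average the four forming and breaking bonds stand at 48% of their change in bond order at the transition state.

That leaves the position of the transition state on the path. The blind forecast that the transition state would be central holds: this is a central transition state.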